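`N#CC/[CH:7]=[CH:2]/[CH2:8][B:5](Cl)Cl>>N#CC[C@H:7]([CH:2]=[CH2:8])[B:5](Cl)Cl`

`Fc1cccc(/[CH:7]=[CH:2]/[CH2:8][B:5](Cl)Cl)c1>>Fc1cccc([C@H:7]([CH:2]=[CH2:8])[B:5](Cl)Cl)c1`

Taken from left to right as drawn, each of the two reactions is a 1,3-borotropic shift of an allylboron compound.

Same in both reactions: a boron, B5, carrying two chlorines, and a three-carbon chain C8, C2, C7. On the left-hand side of the cyanomethyl member and of the 3-fluorophenyl member alike, B5 is bonded to the methylene carbon C8, C8 is singly bonded to C2, and C2 is double-bonded to C7. On the right-hand side, B5 is bonded to C7, and C8 is a terminal methylene double-bonded to C2. The bond the right-hand side has and the left-hand side lacks is B5-C7; B5-C8 is gone. C8-C2 rises to a double bond, and C2-C7 drops to a single bond.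

The one changed group is on C7: a cyanomethyl group in the cyanomethyl member, a 3-fluorophenyl group in the 3-fluorophenyl member. On the left it is attached to C7 as an alkene carbon. On the right it is attached to C7 as a carbon bearing B5, C2 and one hydrogen. On both sides, then, the group is directly on an atom whose bonds change. In the cyanomethyl member, a methylene separates the cyano group from C7. In the 3-fluorophenyl member, a ring carbon is bonded to C7, and the fluorine is meta to that carbon.

Reaction energies are ranked with their signs, the more negative being the lower, and not ranked at 1.0 kcal/mol or less apart; for both members the reaction energy is taken between the reactant and the product, each at its lowest located minimum, right-hand side less left-hand side; gas phase and electronic energy are common to the four reaction energies; the structures of reactants and products were optimised once, at B3LYP-D3(BJ)/def2-SVP, and both levels use them.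

For the reaction energy at B3LYP-D3(BJ)/def2-SVP the calculation returns 1.7 kcal/mol for the cyanomethyl member and 5.9 kcal/mol for the 3-fluorophenyl member: a difference of 4.2 kcal/mol, and the cyanomethyl member lies lower.

At ωB97M-V/def2-TZVP the reaction energy of the cyanomethyl member is 2.2 kcal/mol and that of the 3-fluorophenyl member 4.5 kcal/mol: a difference of 2.3 kcal/mol, and the cyanomethyl member lies lower.

The difference, the 3-fluorophenyl member's reaction energy less the cyanomethyl member's, is what a formal exchange would cost or give: the 3-fluorophenyl member's reaction forwards together with the cyanomethyl member's backwards.

Between B3LYP-D3(BJ)/def2-SVP and ωB97M-V/def2-TZVP the shifts in reaction energy are +0.5 kcal/mol for the cyanomethyl member, -1.4 kcal/mol for the 3-fluorophenyl member; the difference between the two changes by 1.9 kcal/mol, from +4.2 kcal/mol to +2.3 kcal/mol.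

For 130 counted pairs from 95 reactions of the class, a pair's difference changes by a median of 1.4 kcal/mol, against 0.8 kcal/mol for a reaction energy alone, both as sizes; in eight pairs out of ten the change is 2.2 kcal/mol or less; a lower member can be named at B3LYP-D3(BJ)/def2-SVP in 105 pairs: at ωB97M-V/def2-TZVP the same member is lower in 97, the other in none, and the call is too close in 8; this pair was itself counted for the class.

If a further pair from the class is to be judged, carry the difference at B3LYP-D3(BJ)/def2-SVP over unchanged; eight times out of ten the difference at ωB97M-V/def2-TZVP lies within 2.2 kcal/mol of that; the lower member stays the lower in 97 of 105 pairs that can be ranked; in this class one reaction energy alone shifts no more than a difference changes: 0.8 kcal/mol against 1.4 kcal/mol in the median; the 2.2 kcal/mol reflects how the differences scatter, not how accurate either level is.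

The rule, applied to this pair, misses by 1.9 kcal/mol, within the 2.2 kcal/mol allowed; the ranking is the same both times: the cyanomethyl member lies lower at B3LYP-D3(BJ)/def2-SVP and at ωB97M-V/def2-TZVP.

How often such an estimate holds was counted on some computed cases of the class; for further cases it may hold less often.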